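`[H]/N=[C:9](/C)[O:4][C:3](=O)[NH2:6]`

On seeing the structures, the forecaster thought of a shift of N6 within one molecule. The reactant is `[H]/N=[C:9](/C)[O:4][C:3](=O)[NH2:6]`. In it C9 carries an imine nitrogen, a methyl group and O4, and O4 leads on to C3, which carries a carbonyl oxygen and the amino nitrogen N6. The products are `[H]/N=[C:9](/C)[NH2:6]` and `O=[C:3]=[O:4]`. The bond C9-N6 forms, while C9-O4 breaks and C3-N6 breaks. The reacting atoms C9, O4, C3 and N6 form a ring of four atoms at the transition state.

How high would the barrier be? The forecaster reasoned that the angles at C9 and C3 would have to be compressed in so small a ring. It reasoned that the lone pair on N6 would have to reach C9 while its bond to C3 weakens. The forecaster thought that the stability of the departing fragment would help only at the end of the path, and that the same would be true of the conjugation gained by the other product. It expected some help from the imine nitrogen, which could take up electron density as N6 attacks. On balance the forecaster expected a barrier of the size that it thought typical of four-centre losses of this fragment.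

How long would the breaking bonds be at the saddle point? The forecaster expected both to be stretched beyond their resting lengths but still unsevered. It guessed that C9-O4 would be the shorter of the two, since it thought that O4 would keep some conjugative hold on C9 until the fragment leaves.

Where would the transition state lie? The forecaster pictured the new bond as partly made and both old bonds as about equally far gone, so it expected a place in the middle of the path.

Now the optimised geometry, starting with the link between C9 and O4. The molecule begins with a C9-O4 distance of 1.39 Å at the reactant end of the path, and the saddle point has a C9-O4 distance of 1.88 Å at the transition state. For this length, the forecast of 1.90 Å for C9-O4 is 0.02 Å longer than the calculated value and counts as a hit.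

The other breaking bond comes next. The calculation finds a C3-N6 distance of 1.37 Å at the reactant end of the path and a C3-N6 distance of 1.53 Å at the transition state. The forecast of 1.95 Å for C3-N6 is 0.42 Å longer than the calculated value. The guess that C9-O4 would be the shorter of the two breaking bonds does not hold.

The forming bond completes the ring. The saddle point shows a C9-N6 distance of 1.86 Å, and the amidine ends with a C9-N6 distance of 1.39 Å at the product end of the path.

What does the climb cost? A convention is needed for that: energies are given in electronic energy at ωB97M-V/def2-TZVP//B3LYP-D3(BJ)/def2-SVP in the gas phase, unless something else is named, and a barrier is counted from the minimum at the reactant end of the path. The computed path runs over a 45.2 kcal/mol barrier in electronic energy above the minimum at the reactant end of the path at ωB97M-V/def2-TZVP//B3LYP-D3(BJ)/def2-SVP in the gas phase. Concerning the height, the blind forecast of 40.0 kcal/mol for the barrier in electronic energy above the minimum at the reactant end of the path at ωB97M-V/def2-TZVP//B3LYP-D3(BJ)/def2-SVP in the gas phase lies 5.2 kcal/mol under the calculated value.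

What does the other side of the path look like? The step closes with a -13.4 kcal/mol reaction energy in electronic energy between the minima at the two ends of the path at ωB97M-V/def2-TZVP//B3LYP-D3(BJ)/def2-SVP in the gas phase.

How far has each bond come at the saddle point? A word on the measures: the bond orders are of Wiberg's kind, in the IAO basis and the charges are IAO charges, at B3LYP-D3(BJ)/def2-SVP. Bond by bond, C9-O4 has made 61% of its change in bond order at the transition state, and C9-N6 has made 42% of its change in bond order. For the third bond, C3-N6 has made 31% of its change in bond order. The two old bonds are thus less evenly advanced than the forecaster pictured, with C9-O4 further gone than C3-N6. On average the three forming and breaking bonds stand at 45% of their change in bond order. As to the place of the saddle point on the path, the blind forecast that the transition state would be central holds: this is a central transition state.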